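Which bonds change in the step `C[C-:7](C#N)[NH+:2]=[CH2:8].C[CH3:5]>>C[CH:7](C#N)[NH:2][CH2:8][CH2:5]C`, and what does its barrier come to? The bonds that change in this step: a carbon-carbon bond forms, a carbon-hydrogen bond forms, a carbon-hydrogen bond breaks and a carbon-nitrogen double bond becomes a single bond; the members of its class, steps that start from two molecules, drawn from a public data set and recomputed here, share this pattern. Of a structure only the changing bonds, and which of them have an atom in common, decide on membership; 9 non-hydrogen atoms is the largest member's size.

By their labels, the bonds to be made are C7-H5 and C8-C5, and the bond to be broken is C5-H5. C8-N2 drops to a single bond. One reactant, `C[C-:7](C#N)[NH+:2]=[CH2:8]`, is a small open chain with formal charges on two neighbouring atoms: N2 carries the positive charge and one hydrogen, and C7 carries the negative charge. C7 bears a methyl group and a cyano group and is joined to N2 by a single bond. C8 is a methylene end, doubly bonded to N2. The other reactant is ethane, `C[CH3:5]`, and its carbon C5 bears H5, two other hydrogens and a methyl group. The two new bonds stand at the two ends of the chain C7-N2-C8, and ethane supplies the atom for each: H5 goes to C7 and C5 goes to C8. The product `C[CH:7](C#N)[NH:2][CH2:8][CH2:5]C` is a neutral amine with no formal charges. In it, the new C8-C5 bond completes a propyl group on N2, and C7 now bears the former H5 beside its methyl and cyano groups.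

Both barriers are electronic energies in the gas phase, counted from the separated molecules, on geometries from B3LYP-D3(BJ)/def2-SVP. This step's barrier is 44.4 kcal/mol at M06-2X/def2-TZVP and 42.2 kcal/mol at ωB97M-V/def2-TZVP: it moves by -2.2 kcal/mol. Its class, 54 steps computed alike, has a median of -1.4 kcal/mol for that change, with eight of ten from -2.1 kcal/mol to -0.5 kcal/mol: this step lies under the lower end of that span. Take the barrier at M06-2X/def2-TZVP of a next step computed alike and add the median of its class; the barrier at ωB97M-V/def2-TZVP should lie within 0.9 kcal/mol of that: of the steps counted, eight of ten or more bear that out. Left as it stands, this step's 44.4 kcal/mol at M06-2X/def2-TZVP lies 2.2 kcal/mol from its barrier at ωB97M-V/def2-TZVP; adding the median gives 43.0 kcal/mol and leaves 0.8 kcal/mol: within the allowance; the allowance is the longer of the span's two sides from the median, so a step beyond the end nearer the median can still lie within the allowance. The 54 steps counted include this step.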